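Start with what is drawn. The reactant `C[C:5](=O)[CH:8](C)[C:7](=O)[NH2:6]` has a central carbon, C8, that carries a methyl group and a hydrogen and sits between two carbonyl carbons. C5 is the carbonyl carbon of an acetyl group. C7 is the carbonyl carbon of a primary amide and bears the amino nitrogen N6. The products are `C[CH:8]=[C:7]=O` and `C[C:5](=O)[NH2:6]`, so the nitrogen has changed its carbonyl partner.

Three bonds are involved as drawn. C5-N6 forms. C8-C5 breaks. C7-N6 breaks. N6 is bonded to C7, C7 to C8 and C8 to C5, so the new bond closes a ring of four reacting atoms at the transition state.

What would one expect from the structures alone? The forecaster reasoned that a ring of four atoms in which a carbon-carbon single bond must be cut, with no radical or ionic relief, should be costly. It reasoned that the amide nitrogen should be a weak nucleophile, since its lone pair was thought to be shared with the carbonyl group at C7. The forecaster judged that the ketone carbon should be only a middling electrophile. The forecaster thought that release of a ketene, where a bare carbanion might otherwise leave, should give some relief. On the sequence, the forecaster expected the nitrogen to reach toward C5 and give it tetrahedral character, and it expected the carbon-carbon bond to stretch only then. The forecaster reasoned that forming and breaking bonds would both be partly developed at the saddle point, so it expected that point to lie midway. The forecaster held that making and cutting would fall in distinct phases around one saddle, so the path should run in two stages.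

Now the calculation. For the conventions, energies are given in electronic energy at B3LYP-D3(BJ)/def2-SVP in the gas phase, unless something else is named, and a barrier is counted from the minimum at the reactant end of the path. For the bonding figures, the charges are IAO charges and the bond orders are of Wiberg's kind, in the IAO basis.

How high is the climb? The calculation gives a barrier of 60.5 kcal/mol in electronic energy above the minimum at the reactant end of the path at B3LYP-D3(BJ)/def2-SVP in the gas phase. Beside it, a second treatment on the same geometry gives a barrier of 63.8 kcal/mol in electronic energy above the minimum at the reactant end of the path at ωB97M-V/def2-TZVP//B3LYP-D3(BJ)/def2-SVP in the gas phase. On the height: the blind forecast of 54.0 kcal/mol for the barrier in electronic energy above the minimum at the reactant end of the path at B3LYP-D3(BJ)/def2-SVP in the gas phase came out 6.5 kcal/mol too low.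

Where on the path does the top lie? According to the calculation, the transition state lies at 45% of the stretch of the path in which the bonds change. On its position: the blind forecast that the transition state would be central holds: judged by how far the bond changes have come, the transition state is central.

The place to look at the four-atom ring is just past the top, where all three bonds can be inspected at once. There the calculation finds that 49% into the stretch of the path in which the bonds change, the electronic energy at B3LYP-D3(BJ)/def2-SVP in the gas phase stands at 60.1 kcal/mol above the minimum at the reactant end of the path; C5-N6 is 1.63 Å long (bond order 0.70), C8-C5 is 2.24 Å long (0.29), C7-N6 is 1.57 Å long (0.75).

Which bond moves when? The calculation finds that along the path C8-C5 changes before C7-N6. On the other pair, the one the forecaster spoke about: the blind forecast that C5-N6 would change before C8-C5 along the path stays open: the calculation does not settle it. On the shape of the path: the forecast that the path would run in two stages does not hold: the path has a single stage.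

What remains is the product end, where the question is what still holds the nitrogen to C7 and how the two fragments stand to each other. By the calculation, 99% into the stretch of the path in which the bonds change, the electronic energy at B3LYP-D3(BJ)/def2-SVP in the gas phase stands at 36.2 kcal/mol above the minimum at the reactant end of the path; C5-N6 is 1.39 Å long (bond order 1.12), C8-C5 is 2.95 Å long (0.01), C7-N6 is 2.31 Å long (0.11).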